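`COC[C@H:3]1[CH:7]=[CH:6][CH2:8][N:9]=[N:5]1`

You have two bonds to break here, C3-N5 and C8-N9, and no bond to make between atoms that start apart: `COC[C@H:3]1[CH:7]=[CH:6][CH2:8][N:9]=[N:5]1>>COC/[CH:3]=[CH:7]/[CH:6]=[CH2:8].[N:9]#[N:5]`. The step drawn here, read from left to right, is a retro-Diels-Alder loss of dinitrogen from a 3,6-dihydropyridazine to a diene. What do you have on the left? One molecule, `COC[C@H:3]1[CH:7]=[CH:6][CH2:8][N:9]=[N:5]1`, a six-membered ring of four carbons and two nitrogens, running C3, C7, C6, C8, N9, N5, with double bonds at C7-C6 and N9-N5. What do you have on the right? Two molecules: the open-chain diene `[CH2:8]=[CH:6]/[CH:7]=[CH:3]/COC` and dinitrogen, `[N:9]#[N:5]`. Now the bonds between the atoms that stay joined. C3-C7 rises to a double bond, C6-C8 rises to a double bond, and C7-C6 drops to a single bond. N9-N5 is a triple bond on the product side. What sits at the two carbons that lose nitrogen? C3 carries the methoxymethyl group and one hydrogen and is a stereocentre as drawn; C8 is a methylene. On the product side, the stereocentre is gone, the new C3-C7 double bond is drawn trans, and C8 is the methylene end of the diene. The geometries, the harmonic frequencies and the energies all come from one level, B3LYP-D3(BJ)/def2-SVP in the gas phase; in this class one molecule becomes two; the two reaction energies told here are taken between the separate, relaxed molecules of the two sides, as the product side's energy less the reactant side's; 298.15 K, every species an ideal gas at 1 atm. The correction of this step is -15.7 kcal/mol: its reaction energy is -31.6 kcal/mol in electronic energy and -47.3 kcal/mol in free energy. -13.2 kcal/mol is the entropy term by itself: splitting one molecule into two trades vibration for translation and rotation; zero-point energy and thermal enthalpy make up the other -2.5 kcal/mol of the correction. For the 8,144 computed steps of whatever class in which one molecule becomes two, the largest with 24 non-hydrogen atoms, the correction has a median of -15.1 kcal/mol, and four in five lie between -17.1 kcal/mol and -13.3 kcal/mol; so a step of no known class is estimated by its electronic reaction energy less 15.1 kcal/mol, with 2.0 kcal/mol as the margin. That margin comes from the steps counted, most of which lose a small molecule, and does not hold for every class: many steps that split a molecule take off about 18 kcal/mol. The 345 steps counted for this class have their median correction at -14.8 kcal/mol, and four in five of the corrections lie between -15.4 kcal/mol and -14.1 kcal/mol; the step told here stands under that range. With the class known, take 14.8 kcal/mol off a further step's electronic reaction energy to get the one in free energy, with a margin of 0.7 kcal/mol, that range's farthest reach from its median; what the margin covers is the correction's spread, not the error of a reaction energy. Worked on this step, the rule by the count of molecules gives -46.7 kcal/mol; computed: -47.3 kcal/mol; 0.6 kcal/mol apart, inside the count's margin of 2.0 kcal/mol. By the class's rule the estimate is -31.6 kcal/mol less 14.8 kcal/mol, or -46.4 kcal/mol: a gap of 0.9 kcal/mol to the computed -47.3 kcal/mol, outside that rule's margin of 0.7 kcal/mol; the nearer estimate is the coarser one.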